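The forecaster saw no number of the calculation. It saw the level, the medium and the list of bonds that change. The drawn step in front of it was `[Cl:8][C:2][Cl:3].CC(C)(C)C[C:6]#[CH:9]>>CC(C)(C)C[C:6]1=[CH:9][C@@:2]1([Cl:8])[Cl:3]`.

The step drawn here, read from left to right, is an addition of a singlet carbene to an alkyne (a cyclopropene forms).

Partner A is `[Cl:8][C:2][Cl:3]`, which bears C2, Cl3 and Cl8, and partner B is `[CH:9]#[C:6]CC(C)(C)C`, which bears C6 and C9. C2 carries both chlorines. C9 is the terminal carbon of the triple bond, and C6 carries the neopentyl group. C2-C9 and C2-C6 form. The drawn product holds a three-membered ring.

How should the two new bonds compare at the transition state? The forecaster pictured the empty orbital on C2 approaching the triple bond from the side. It reasoned that the electrophilic carbene would prefer to bond first to the terminal carbon C9. The neopentyl group on C6 was thought to polarize the triple bond in favour of that end. The forecaster also argued that this group would push the carbene away from C6. C2-C9 should therefore be clearly shorter than C2-C6, with both still long.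

How high should the barrier be, and where should the transition state lie? The forecaster thought that the tightly held electrons of the triple bond would cost some energy on the approach. It reasoned that the chlorine lone pairs would stabilise the carbene and raise the barrier further. The forecaster expected a strongly exothermic step, and it concluded that the transition state should come early.

Now the calculation, and first the shape of the path: does anything stop along the way? The path has a single stage. Its saddle point has a single imaginary frequency of 290i cm-1. Of the stretching of the two forming bonds in the imaginary mode, C2-C9 makes up 21%. Of the stretching of the two forming bonds in the imaginary mode, C2-C6 makes up 79%.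

What are the distances at that saddle point? The optimised structure has C2-C9 measuring 2.50 Å at the transition state. The forecast of 2.22 Å for C2-C9 came out 0.28 Å too short. The second new bond comes out with C2-C6 measuring 2.11 Å. The forecast of 2.60 Å for C2-C6 came out 0.49 Å too long.

How much of the bonding is done there? The finished ring has C2-C9 measuring 1.45 Å at the product end of the path and C2-C6 measuring 1.46 Å. For the electronic side of the question, the charges are IAO charges and the bond orders are of Wiberg's kind, in the IAO basis, at B3LYP-D3(BJ)/def2-SVP. The bond order of C2-C9 at the transition state, 0.30, and that of C2-C6, 0.31, are about the same. The two forming bonds have made 28% of their change in bond order on average at the transition state. The old triple bond stands at C9-C6 with a bond order of 2.53. The bonds to chlorine show Cl8-C2 with a bond order of 1.16 and C2-Cl3 with a bond order of 1.18. The blind forecast that the transition state would be early holds: the transition state is early.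

How much charge has moved between the partners at this point? Partner A has taken up 0.18 e of charge at the transition state, and partner B has given up 0.18 e of charge at the transition state.

Energy comes next, and energies are given in electronic energy at ωB97X-D/def2-TZVP//B3LYP-D3(BJ)/def2-SVP in the gas phase, unless something else is named, and a barrier is counted from the separated molecules. What does it cost to bring the partners into the shape of the saddle point? The electronic distortion energy of partner A at B3LYP-D3(BJ)/def2-SVP in the gas phase, 0.6 kcal/mol, is smaller than that of partner B, 3.5 kcal/mol. Set against that cost is an electronic interaction energy of -5.6 kcal/mol between the two distorted partners at the transition state at B3LYP-D3(BJ)/def2-SVP in the gas phase.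

What does the whole step deliver? The calculation gives a -68.3 kcal/mol reaction energy in electronic energy between the separate, relaxed molecules of the two sides at ωB97X-D/def2-TZVP//B3LYP-D3(BJ)/def2-SVP in the gas phase.

That leaves the height of the climb. The barrier in electronic energy above the separated molecules in the gas phase, always with the saddle point and the minima on both sides as optimised at B3LYP-D3(BJ)/def2-SVP, comes to 2.7 kcal/mol at M06-2X/def2-TZVP, 2.4 kcal/mol at ωB97X-D/def2-SVP and 4.6 kcal/mol at ωB97X-D/def2-TZVP. The blind forecast of 9.0 kcal/mol for the barrier in electronic energy above the separated molecules at ωB97X-D/def2-TZVP//B3LYP-D3(BJ)/def2-SVP in the gas phase came out 4.4 kcal/mol too high.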